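Here is the problem as it is set. Take the step `N[CH2:7][CH:2]=O.C=[CH:9][NH2:6]>>C=[CH:9][CH2:7]N.O=[CH:2][NH2:6]`, in which two molecules exchange partners across a ring of four reacting atoms. The level is B3LYP-D3/TZVP in the gas phase and the energies are given in electronic energy, unless something else is named; a barrier is counted from the separate reactants, each as the data set optimised it on its own. The saddle point and the energies, at B3LYP-D3/TZVP, come from the RGD1 data set, which assigned the saddle point to this reaction with a trained classifier and reports no path followed from it at a DFT level; ours, on the data set's geometries, are the bond orders and charges, at B3LYP-D3(BJ)/def2-SVP. How high is the barrier, and where does the transition state stand between the two sides?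

Begin with the drawings, as you would with no computer at hand. In `N[CH2:7][CH:2]=O` the methylene carbon C7 is bonded to the aldehyde carbon C2. In `C=[CH:9][NH2:6]` the amino nitrogen N6 is bonded to the vinyl carbon C9. Now look at the products, `C=[CH:9][CH2:7]N` and `O=[CH:2][NH2:6]`. Which bonds have changed? C7-C2 breaks and N6-C9 breaks, while C7-C9 forms and C2-N6 forms. The four atoms C2, C7, C9 and N6 make up the ring at the saddle point, and no hydrogen changes its place.

What would you say about the height from the structures alone? The forecaster reasoned that a four-centre exchange of two single bonds is forbidden by orbital symmetry, so that the saddle point should stand well above that of an ordinary polar addition. It thought that the carbonyl group would make C2 open to attack by the lone pair on N6, and that the amino group on C7 could steady positive character there. The forecaster argued that the amide in the product should make the step release energy, and it expected this to pull the barrier down somewhat.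

How high is it, then? For this case the calculation gives a barrier in electronic energy at B3LYP-D3/TZVP in the gas phase (above the separate reactants, each as the data set optimised it on its own) that comes to 78.8 kcal/mol. On the height: the blind forecast of 57.0 kcal/mol for the barrier in electronic energy at B3LYP-D3/TZVP in the gas phase (above the separate reactants, each as the data set optimised it on its own) was 21.8 kcal/mol too low. Between the two sides the calculation gives a -13.8 kcal/mol reaction energy in electronic energy at B3LYP-D3/TZVP in the gas phase (between the molecules of the two sides, each as the data set optimised it on its own). For the way back it gives a 92.6 kcal/mol reverse barrier in electronic energy at B3LYP-D3/TZVP in the gas phase (above the separate products, each as the data set optimised it on its own).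

Now the geometry of the ring. Which of the two new contacts would you draw tighter? The forecaster reasoned that C2-N6 should be the more polar and more advanced contact, so it expected that distance to be the shorter one. It expected the carbon-carbon contact C7-C9 to be the longer one.

The saddle point has C7-C9 at 2.07 Å and C2-N6 at 1.51 Å and C7-C2 at 2.50 Å and N6-C9 at 1.48 Å at the transition state. On the carbon-carbon contact: the forecast of 2.15 Å for C7-C9 was 0.08 Å too long, which counts as a hit. On the carbon-nitrogen contact: the forecast of 1.95 Å for C2-N6 was 0.44 Å too long.

How far has each bond come? You need a yardstick here: the charges are IAO charges and the bond orders are of Wiberg's kind, in the IAO basis, at B3LYP-D3(BJ)/def2-SVP on the data set's geometries. On the two forming bonds: C7-C9 has made 45% of its change in bond order at the transition state, and C2-N6 has made 67% of its change in bond order. On the two breaking bonds: C7-C2 has made 85% of its change in bond order, and N6-C9 has made 23% of its change in bond order. The two breaking bonds can be set side by side, and the bond order of N6-C9 at the transition state, 0.90, is larger than that of C7-C2, 0.15. What of the charges on the pair that parts? The calculation gives C7 with a charge of -0.29 e at the transition state and C2 with a charge of 0.27 e.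

And the position of the saddle point as a whole? Over the ring, on average the four forming and breaking bonds stand at 55% of their change in bond order, and the saddle point is central.

In short: a barrier of 78.8 kcal/mol in electronic energy at B3LYP-D3/TZVP in the gas phase (above the separate reactants, each as the data set optimised it on its own); a central transition state.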